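Look at the reactant `C[C:9]1([CH3:7])C[C@H:2]1[CH:8]=O` and see what sits on the reacting atoms. C9 is a ring carbon of a cyclopropane and bears two methyl groups; one of them is C7. Its ring neighbour C2 bears a hydrogen and the aldehyde carbon C8, which has its own hydrogen and a double bond to oxygen. The third ring atom is a methylene group, and it takes no part.

Now set the products beside it: `C[C:9]1=[CH:2]C1` and `O=[CH:8][CH3:7]`. Which bonds must change? C9-C7 breaks and C2-C8 breaks. C7-C8 forms, so the methyl group is bonded to the aldehyde carbon in the second product. C9-C2 rises to a double bond inside the three-membered ring. You can count the reacting atoms yourself: C7, C9, C2 and C8 make a ring of four.

What would you guess from the drawings alone? A forecaster who saw only the structures tried it. The forecaster reasoned that a plain methyl group has no lone pair and no pi system to bridge with. It reasoned that two carbon-carbon single bonds would have to be partly given up while the new one was only partly made. The forecaster thought the ring product would be costly beside the reactant, so it expected a barrier of great height. For the geometry, the forecaster pictured the methyl carbon held between C9 and C8 by stretched partial bonds. It reasoned that the growing pi bond between C9 and C2 should help C9-C7 to break, so it expected C9-C7 to be further along than C7-C8. It also expected C7 to sit closer to C9 than to C8.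

How long are the three bonds at the saddle point? The calculation gives 1.84 Å for C7-C8 and 2.33 Å for C9-C7 and 1.60 Å for C2-C8 at the transition state. On the forming bond, the forecast of 2.25 Å for C7-C8 came out 0.41 Å too long. On the breaking bond to the methyl group, the forecast of 2.05 Å for C9-C7 came out 0.28 Å too short.

How far has each bond come? A word on the yardstick: bond orders are Wiberg bond orders in the IAO basis and charges are IAO charges, at B3LYP-D3(BJ)/def2-SVP on the data set's geometries. On that yardstick C9-C7 has made 77% of its change in bond order at the transition state, and C7-C8 has made 61% of its change in bond order. On which of these two is further along: the blind forecast that C9-C7 would be further along than C7-C8 at the transition state has the numbers leaning in its favour: they put C9-C7 ahead, though not by enough on every measure for a firm call. And the bond to the aldehyde carbon? There C2-C8 has made 23% of its change in bond order at the transition state, and C9-C7 is further along than C2-C8 at the transition state. The same holds against the new bond: at the transition state, C7-C8 is further along than C2-C8. The ring bond shows a C9-C2 bond order of 1.11 at the transition state. Where does that place the transition state as a whole? By the calculation, the three forming and breaking bonds have made 54% of their change in bond order on average, and the saddle point is central.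

Now you can ask about energy, and the convention comes before it: barriers are counted from the reactant as the data set optimised it on its own; unless something else is named they are given in electronic energy, in the gas phase, at B3LYP-D3/TZVP. The energies are the RGD1 data set's own, at B3LYP-D3/TZVP; the set assigned the saddle point to this reaction with a trained classifier and reports no path followed from it at a DFT level; bond orders and charges are ours, at B3LYP-D3(BJ)/def2-SVP on the data set's geometries. How high is the climb? The calculation gives a 100.5 kcal/mol barrier in electronic energy at B3LYP-D3/TZVP in the gas phase (above the reactant as the data set optimised it on its own). Against that number, the blind forecast of 72.0 kcal/mol for the barrier in electronic energy at B3LYP-D3/TZVP in the gas phase (above the reactant as the data set optimised it on its own) came out 28.5 kcal/mol too low. How do the two sides compare? The calculation gives a reaction energy of 48.3 kcal/mol in electronic energy at B3LYP-D3/TZVP in the gas phase (between the molecules of the two sides, each as the data set optimised it on its own). And the way back? For the back reaction the calculation gives a 52.2 kcal/mol reverse barrier in electronic energy at B3LYP-D3/TZVP in the gas phase (above the separate products, each as the data set optimised it on its own).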